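Reaction notes, starting at the reactant end of the path, with every bond still as drawn on the left: `COC(=O)[C:5](C(=O)OC)=[N+:1]=[N-:9].c1cc([C:7]#[CH:4])ccn1>>COC(=O)[C:5]1(C(=O)OC)[N:1]=[N:9][CH:4]=[C:7]1c1ccncc1`

The step drawn here, read from left to right, is a 1,3-dipolar cycloaddition of a diazo compound to an alkyne.

Left side, the diazo compound. C5 carries two methyl ester groups and is double-bonded to N1. N1 carries the formal plus charge and is double-bonded to N9, the terminal nitrogen, which carries the formal minus charge. Nothing else sits on N9.

Left side, the alkyne. It is a pyridine ring with a two-carbon arm on the ring position across from the ring nitrogen. C7 is the arm carbon bonded to the ring, C4 is the terminal carbon and bears the one hydrogen, and C7-C4 is drawn as a triple bond.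

Now the right side. The product holds a ring of five atoms. Going round it: C5, N1, N9, C4, C7, and back to C5. Two bonds form, C5-C7 and N9-C4. C5-N1 drops to a single bond. C7-C4 is drawn double on the right. The formal charges are gone from N1 and N9. C5 keeps both ester groups, C7 keeps the pyridine ring, and C4 keeps its hydrogen.

Those are the structures; what is open is how the energy and the two new bonds run between them. Two conventions for the numbers. Unless something else is named, barriers are counted from the complex of the two partners and given in electronic energy, in the gas phase, at B3LYP-D3(BJ)/def2-SVP. The bond orders are of Wiberg's kind, in the IAO basis.

Along the path the pairs to watch are C5 with C7 and N9 with C4. 26% of the way along the stretch of the path in which the bonds change, the electronic energy at B3LYP-D3(BJ)/def2-SVP in the gas phase lies 25.0 kcal/mol above the complex of the two partners; C5-C7 measures 2.46 Å (bond order 0.16), N9-C4 measures 2.13 Å (0.27).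

Where does the transition state lie? The transition state is reached at 37% of the stretch of the path in which the bonds change. How high does the energy stand there? The calculation gives a 26.7 kcal/mol barrier above the complex of the two partners, in electronic energy at B3LYP-D3(BJ)/def2-SVP in the gas phase. Alongside it comes a 30.1 kcal/mol barrier above the complex of the two partners, in electronic energy at ωB97M-V/def2-TZVP//B3LYP-D3(BJ)/def2-SVP in the gas phase. How far have the two forming bonds come at this point? At the transition state the two forming bonds stand, on average, at 32% of their change in bond order; under 40% counts as early and over 60% as late, so it is early; the per cent of the stretch measures something else, the place on the way.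

Next, the same two pairs, C5 with C7 and N9 with C4: 51% of the way along the stretch of the path in which the bonds change, the electronic energy at B3LYP-D3(BJ)/def2-SVP in the gas phase lies 23.3 kcal/mol above the complex of the two partners; C5-C7 measures 2.19 Å (bond order 0.42), N9-C4 measures 1.84 Å (0.65).

The point at 51% of that stretch is not the path's end: its energy stands 51.2 kcal/mol above the minimum at the product end of the path. The step as a whole comes out at a -27.9 kcal/mol reaction energy between the minima at the two ends of the path, in electronic energy at B3LYP-D3(BJ)/def2-SVP in the gas phase.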